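`COC(=O)C[c:4]1[n:7][n:5][cH:6][n:8][n:11]1.C[C:1]#[CH:3]>>COC(=O)C[C@:4]12[N:7]=[N:5][C@H:6]([N:8]=[N:11]1)[CH:3]=[C:1]2C`

`COC(=O)C[c:4]1[n:7][n:5][cH:6][n:8][n:11]1.[CH:1]#[CH:3]>>COC(=O)C[C@@:4]12[N:7]=[N:5][C@@H:6]([N:8]=[N:11]1)[CH:3]=[CH:1]2`

The pair shown is made of two reactions of a single class: each time, from left to right as drawn, a Diels-Alder reaction of an azine with an alkyne.

Both reactions have the same azine on the left-hand side: a six-membered ring of C4, N7, N5, C6, N8 and N11, in which C4 carries a methylene bearing the ester group and C6 carries a hydrogen atom. The other molecule on the left-hand side is an alkyne with the triple bond C1-C3: propyne in the methyl member, ethyne in the hydrogen member. The right-hand side of each reaction is a single bicyclic molecule. Its bridgeheads are C4 and C6, linked by three bridges of two atoms each: N7-N5, N11-N8 and C1-C3. Two bonds form, C4-C1 and C6-C3, and no bonded pair of atoms is parted. C1-C3 drops from a triple to a double bond. C4-N7, C4-N11, N5-C6 and N8-C6 each drop to a single bond, while N7-N5 and N11-N8 each rise to a double bond. The changed group stands on C1: a methyl group in the methyl member, a hydrogen atom in the hydrogen member. On both sides of the reaction it sits directly on C1, an atom whose bonds change; on the right-hand side C1 is bonded to C4, the bridgehead with the ester side chain.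

Right-hand side less left-hand side, taken between the separate, relaxed molecules of the two sides: that is either member's reaction energy; a difference of 1.0 kcal/mol or less is too close to call; above that, the lower reaction energy is the more negative or less positive one; the four reaction energies are electronic energies, computed at B3LYP-D3(BJ)/def2-SVP; the same structures, those optimised in the gas phase, are used in both media.

For the reaction energy in the gas phase the calculation returns -40.6 kcal/mol for the methyl member and -43.2 kcal/mol for the hydrogen member: a difference of 2.6 kcal/mol, and the hydrogen member lies lower.

The methyl member has a reaction energy of -38.2 kcal/mol in a conductor-like polarizable continuum model of toluene, the hydrogen member one of -40.7 kcal/mol; the two differ by 2.5 kcal/mol, with the hydrogen member the lower.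

On paper, the hydrogen member's reaction forwards and the methyl member's backwards add up to an exchange, whose energy is the hydrogen member's reaction energy less the methyl member's.

Putting the conductor-like model of toluene in place of the gas phase shifts the methyl member's reaction energy by +2.4 kcal/mol and the hydrogen member's by +2.5 kcal/mol; the difference was -2.6 kcal/mol and becomes -2.5 kcal/mol: a change of 0.1 kcal/mol.

From 84 reactions of this class 100 pairs were formed and counted: the median shift of a reaction energy is 1.9 kcal/mol in size, the median change of a difference 0.2 kcal/mol; eight in ten differences change by 0.4 kcal/mol or less; for the 82 pairs that can be ranked in the gas phase, the ranking in the conductor-like model of toluene is the same in 78, reversed in none and too close to call in 4; the pairs counted for the class include this pair.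

If a further pair from the class is to be judged, estimate the difference in the conductor-like model of toluene by the one in the gas phase; eight times out of ten the two lie within 0.4 kcal/mol; the lower member stays the lower in 78 of 82 pairs that can be ranked; for a single reaction energy the median shift is 1.9 kcal/mol: at least twice a difference's 0.2 kcal/mol; the accuracy of the continuum model is not what these counts test.

Held against that rule, this pair's difference changes by 0.1 kcal/mol, within the rule's 0.4 kcal/mol; in the gas phase as in the conductor-like model of toluene, the lower reaction energy belongs to the hydrogen member.

How often such an estimate holds was counted on some computed cases of the class; for further cases it may hold less often.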